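The bonds that have to change stand in this drawing: `CC(=O)OCc1ccc([CH2:8][c:2]2[n:6][o:9][c:3](=O)[o:1]2)cc1>>CC(=O)OCc1ccc([CH2:8][N:6]=[C:2]=[O:1])cc1.O=[C:3]=[O:9]`. C8-N6 forms, while C8-C2, N6-O9 and C3-O1 break. C2-O1 gains double-bond character, and so does O9-C3. Let us trace the atoms around the board. C8 starts on C2 and ends on N6, and the ring opens into two molecules: one holds C8, N6, C2 and O1, and the other holds C3 and O9. The step drawn here, read from left to right, is a loss of carbon dioxide from a dioxazolone to an isocyanate (the Lossen type).

How high is the saddle point of this change? And what do we mean when we say "the barrier"? How far does that number move with the kind of energy, and how far with the method?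

We need a convention before any energy goes on the board: unless something else is named, an energy here is an electronic energy at ωB97M-V/def2-TZVP on geometries from B3LYP-D3(BJ)/def2-SVP in the gas phase, and a barrier is counted from the minimum at the reactant end of the path. On that footing, the calculation gives this step a barrier in electronic energy above the minimum at the reactant end of the path at ωB97M-V/def2-TZVP//B3LYP-D3(BJ)/def2-SVP in the gas phase that comes to 42.0 kcal/mol.

Now we walk through the kinds of energy, one at a time. With the zero-point term we write down a barrier in electronic energy with zero-point energy above the minimum at the reactant end of the path at ωB97M-V/def2-TZVP//B3LYP-D3(BJ)/def2-SVP in the gas phase that comes to 38.7 kcal/mol. Beside it we note that going from electronic energy to electronic energy with zero-point energy at B3LYP-D3(BJ)/def2-SVP in the gas phase lowers the barrier, counted from the minimum at the reactant end of the path, by 3.2 kcal/mol. The next line on the board is a barrier in enthalpy above the minimum at the reactant end of the path at ωB97M-V/def2-TZVP//B3LYP-D3(BJ)/def2-SVP in the gas phase that comes to 39.4 kcal/mol. Again we note the matching step: going from electronic energy to enthalpy at B3LYP-D3(BJ)/def2-SVP in the gas phase lowers the barrier, counted from the minimum at the reactant end of the path, by 2.5 kcal/mol. Moving on to free energy, we have a barrier in free energy (harmonic, 1 atm) above the minimum at the reactant end of the path at ωB97M-V/def2-TZVP//B3LYP-D3(BJ)/def2-SVP in the gas phase that comes to 37.8 kcal/mol, and here going from electronic energy to free energy (harmonic, 1 atm) at B3LYP-D3(BJ)/def2-SVP in the gas phase lowers the barrier, counted from the minimum at the reactant end of the path, by 4.2 kcal/mol. Treating the low modes differently brings us to a barrier in free energy (low modes after Grimme, 1 atm) above the minimum at the reactant end of the path at ωB97M-V/def2-TZVP//B3LYP-D3(BJ)/def2-SVP in the gas phase that comes to 38.0 kcal/mol, and going from electronic energy to free energy (low modes after Grimme, 1 atm) at B3LYP-D3(BJ)/def2-SVP in the gas phase lowers the barrier, counted from the minimum at the reactant end of the path, by 4.0 kcal/mol.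

A standard state fixes the concentration or pressure at which every species is taken to be present when a free energy is quoted. Changing that reference, we write a barrier in free energy (harmonic, 1 M) above the minimum at the reactant end of the path at ωB97M-V/def2-TZVP//B3LYP-D3(BJ)/def2-SVP in the gas phase that comes to 37.8 kcal/mol. With the low-mode treatment on top, we write a barrier in free energy (low modes after Grimme, 1 M) above the minimum at the reactant end of the path at ωB97M-V/def2-TZVP//B3LYP-D3(BJ)/def2-SVP in the gas phase that comes to 38.0 kcal/mol.

Next we leave the structures alone and change the method. With the saddle point and the minima on both sides kept as optimised at B3LYP-D3(BJ)/def2-SVP, the barrier in electronic energy above the minimum at the reactant end of the path in the gas phase comes to 37.5 kcal/mol at B3LYP-D3(BJ)/def2-SVP, 48.3 kcal/mol at M06-2X/6-31G(d), 45.7 kcal/mol at M06-2X/def2-TZVP, 42.8 kcal/mol at ωB97X-D/def2-TZVP and 42.0 kcal/mol at ωB97M-V/def2-TZVP. We mark the differences one at a time, beginning with the second entry: set against B3LYP-D3(BJ)/def2-SVP, M06-2X/6-31G(d)//B3LYP-D3(BJ)/def2-SVP raises the barrier, counted from the minimum at the reactant end of the path, by 10.8 kcal/mol, both in electronic energy in the gas phase. Moving along the row, set against B3LYP-D3(BJ)/def2-SVP, M06-2X/def2-TZVP//B3LYP-D3(BJ)/def2-SVP raises the barrier, counted from the minimum at the reactant end of the path, by 8.2 kcal/mol, both in electronic energy in the gas phase. One entry further, set against B3LYP-D3(BJ)/def2-SVP, ωB97X-D/def2-TZVP//B3LYP-D3(BJ)/def2-SVP raises the barrier, counted from the minimum at the reactant end of the path, by 5.3 kcal/mol, both in electronic energy in the gas phase.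

Where does the step lead? The path ends with a reaction energy of -46.8 kcal/mol in electronic energy between the minima at the two ends of the path at B3LYP-D3(BJ)/def2-SVP in the gas phase. It also carries a reaction energy of -40.8 kcal/mol in electronic energy between the minima at the two ends of the path at ωB97M-V/def2-TZVP//B3LYP-D3(BJ)/def2-SVP in the gas phase.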